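`FC(F)(F)[C:3]([CH:9]=[CH2:5])=[CH2:1].CNC(=O)[CH:4]=[CH2:7]`

Six carbon atoms make up the ring in which the bonds change: C1, C3, C9 and C5 belong to the diene, C7 and C4 to the alkene of the amide. The five members share this ring. In the trifluoromethyl member the reaction is drawn as `FC(F)(F)[C:3]([CH:9]=[CH2:5])=[CH2:1].CNC(=O)[CH:4]=[CH2:7]>>CNC(=O)[C@H:4]1[CH2:1][C:3](C(F)(F)F)=[CH:9][CH2:5][CH2:7]1`. Two bonds form, C5-C7 and C1-C4, and they close the new ring. No bond breaks. C3-C1 drops to a single bond, C5-C9 drops to a single bond, C7-C4 drops to a single bond, and C9-C3 rises to a double bond.

What differs from member to member? The amide partner `[CH2:7]=[CH:4]C(=O)NC` stays the same throughout, and the change sits on the diene alone. The dienes are `[CH2:5]=[CH:9][C:3](=[CH2:1])C(F)(F)F` for the trifluoromethyl member, `[CH2:5]=[CH:9][C:3](=[CH2:1])F` for the fluoro member, `[CH2:5]=[CH:9][C:3](=[CH2:1])C` for the methyl member, `[CH2:5]=[CH:9][C:3](=[CH2:1])Br` for the bromo member and `[CH2:5]=[CH:9][C:3](=[CH2:1])Cl` for the chloro member. The varied group stands on C3, which is bonded to C1 and C9 and takes part in neither new bond. C1 is the diene end that bonds to C4, the carbon bearing the amide group. C5 is the other diene end, and it bonds to C7, a bare methylene end. As drawn, the members fall into two groups: the fluoro, chloro and bromo members have a halogen atom directly on C3, and the trifluoromethyl and methyl members have a carbon atom there. In each product the group stays on the ring double bond, as in `CNC(=O)[C@@H]1CCC=C(C(F)(F)F)C1`.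

How high is the climb to the transition state? Throughout, the level is ωB97M-V/def2-TZVP//B3LYP-D3(BJ)/def2-SVP in the gas phase and the energies are given in electronic energy, unless something else is named; a barrier is counted from the separated molecules. Computed, the members line up in rising order of the barrier in electronic energy above the separated molecules at ωB97M-V/def2-TZVP//B3LYP-D3(BJ)/def2-SVP in the gas phase: the trifluoromethyl member, 14.5 kcal/mol; the bromo member, 16.6 kcal/mol, and the chloro member, 17.0 kcal/mol, about the same; the fluoro member, 18.4 kcal/mol, and the methyl member, 18.7 kcal/mol, about the same. The series spans a range of 4.2 kcal/mol between the lowest and the highest value of the barrier in electronic energy above the separated molecules at ωB97M-V/def2-TZVP//B3LYP-D3(BJ)/def2-SVP in the gas phase in the series.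

For the next question, by bond order is meant the Wiberg bond order in the IAO basis, at B3LYP-D3(BJ)/def2-SVP. How far have the two new bonds come at the transition state? The transition state is early in all five members. Take the trifluoromethyl member: C5-C7 has covered 38% of the way to its product bond order at the transition state of the trifluoromethyl member, and C1-C4 has covered 30% of the way to its product bond order. For the methyl member, C5-C7 has covered 42% of the way to its product bond order at the transition state of the methyl member, and C1-C4 has covered 29% of the way to its product bond order.

What are the distances between the reacting carbons at that point? The optimised structures have C5-C7 at 2.17 Å and C1-C4 at 2.36 Å at the transition state of the trifluoromethyl member, C5-C7 at 2.14 Å and C1-C4 at 2.39 Å at the transition state of the bromo member and C5-C7 at 2.14 Å and C1-C4 at 2.39 Å at the transition state of the chloro member. The two remaining structures have C5-C7 at 2.10 Å and C1-C4 at 2.42 Å at the transition state of the fluoro member and C5-C7 at 2.11 Å and C1-C4 at 2.40 Å at the transition state of the methyl member.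

And the C5-C7 distance at the transition state, does it go along with the barrier?

Among the five members, in every pair that differs in both, the lower barrier in electronic energy above the separated molecules at ωB97M-V/def2-TZVP//B3LYP-D3(BJ)/def2-SVP in the gas phase goes with the longer C5-C7 distance at the transition state; in four further pairs the barrier differs though that distance does not.

Now the reaction energies. The calculation finds a reaction energy of -50.6 kcal/mol in electronic energy between the separate, relaxed molecules of the two sides at ωB97M-V/def2-TZVP//B3LYP-D3(BJ)/def2-SVP in the gas phase for the trifluoromethyl member. Beside it stands a reaction energy of -48.5 kcal/mol in electronic energy between the separate, relaxed molecules of the two sides at ωB97M-V/def2-TZVP//B3LYP-D3(BJ)/def2-SVP in the gas phase for the bromo member. Next comes a reaction energy of -48.3 kcal/mol in electronic energy between the separate, relaxed molecules of the two sides at ωB97M-V/def2-TZVP//B3LYP-D3(BJ)/def2-SVP in the gas phase for the chloro member. Then there is a reaction energy of -47.3 kcal/mol in electronic energy between the separate, relaxed molecules of the two sides at ωB97M-V/def2-TZVP//B3LYP-D3(BJ)/def2-SVP in the gas phase for the fluoro member. The series is completed by a reaction energy of -47.1 kcal/mol in electronic energy between the separate, relaxed molecules of the two sides at ωB97M-V/def2-TZVP//B3LYP-D3(BJ)/def2-SVP in the gas phase for the methyl member.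

Does the reaction energy go along with the barrier here?

Among the five members, in every pair that differs in both, the lower barrier in electronic energy above the separated molecules at ωB97M-V/def2-TZVP//B3LYP-D3(BJ)/def2-SVP in the gas phase goes with the lower reaction energy between the separate, relaxed molecules of the two sides; in one further pair the barrier differs though the reaction energy does not.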